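`C/[CH:2]=[CH:6]/[CH2:3][B:1]1OCCO1>>C[C@@H:2]([CH:6]=[CH2:3])[B:1]1OCCO1`

`Brc1ccc(/[CH:2]=[CH:6]/[CH2:3][B:1]2OCCO2)cc1>>Brc1ccc([C@H:2]([CH:6]=[CH2:3])[B:1]2OCCO2)cc1`

The two reactions shown share their class: either one, taken from left to right as drawn, is a 1,3-borotropic shift of an allylboron compound.

In the methyl member and the 4-bromophenyl member alike, one molecule stands on each side of the arrow, and the two are isomers. The same five-membered ring, built from a boron atom, two oxygen atoms and two carbon atoms, stands on both sides of both reactions. On the left-hand side its boron atom, B1, is bonded to C3, a methylene carbon joined by a single bond to C6, and C6 carries a double bond to C2. On the right-hand side B1 is bonded to C2, and C6 and C3 make up a vinyl group on C2, with C3 as its terminal methylene. For both members, B1-C2 forms and B1-C3 breaks. Between the carbons, C3-C6 rises to a double bond and C6-C2 drops to a single bond. The one group that is changed stands on C2, an atom whose bonds change: a methyl group in the methyl member; in the 4-bromophenyl member, a benzene ring joined to C2 through one ring carbon and carrying bromine on the ring carbon opposite. On the left-hand side, C6 and C3 stand between this group and B1. On the right-hand side, the group and B1 are both bonded to C2, which is drawn as a stereocentre.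

What is compared throughout is the electronic reaction energy at B3LYP-D3(BJ)/def2-SVP; one definition serves both members: right-hand side less left-hand side, taken between the reactant and the product, each at its lowest located minimum; the structures of reactants and products were optimised once, in the gas phase, and both media use them; two reaction energies within 1.0 kcal/mol of each other are too close to call; otherwise the more negative one is named as the lower.

The methyl member has a reaction energy of 3.5 kcal/mol in the gas phase, the 4-bromophenyl member one of 6.1 kcal/mol; the two differ by 2.6 kcal/mol, with the methyl member the lower.

Taken in a conductor-like polarizable continuum model of acetonitrile, the reaction energy is 3.5 kcal/mol in the methyl member's case and 6.4 kcal/mol in the 4-bromophenyl member's: a difference of 2.9 kcal/mol, and the methyl member lies lower.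

The difference, the 4-bromophenyl member's reaction energy less the methyl member's, is itself a reaction energy: that of a formal exchange, the 4-bromophenyl member's reaction run forwards and the methyl member's run backwards.

On going from the gas phase to the conductor-like model of acetonitrile the reaction energy of the methyl member shifts by 0.0 kcal/mol, the one of the 4-bromophenyl member by +0.3 kcal/mol; the difference between the two changes by 0.3 kcal/mol, from +2.6 kcal/mol to +2.9 kcal/mol.

For 88 pairs from 89 reactions of the class, the median sizes are 0.3 kcal/mol for the shift of a reaction energy and 0.4 kcal/mol for the change of a difference; in eight pairs out of ten the change stays at 0.7 kcal/mol or less; 69 pairs can be ranked in the gas phase, and in the conductor-like model of acetonitrile the ranking is unchanged in 68, reversed in none and lost, as too close, in 1; this pair is part of that count.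

If a further pair from the class is to be judged, the difference in the conductor-like model of acetonitrile can be put equal to the one in the gas phase, a rule that is off by 0.7 kcal/mol or less eight times out of ten; in 68 of the 69 ranked pairs the lower member stays the same; for a single reaction energy the median shift, 0.3 kcal/mol, is not above the 0.4 kcal/mol by which a difference changes; what is measured is the change of medium, not the error of the continuum model.

Carried over unchanged, this pair's difference would be off by 0.3 kcal/mol, within the 0.7 kcal/mol allowed; the methyl member stays the lower member, in the gas phase and in the conductor-like model of acetonitrile.

How often such an estimate holds was counted on some computed cases of the class; for further cases it may hold less often.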